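The bonds at issue in `C1COC(C[C:5](=[O:2])[CH2:7][SiH3:8])O1>>C1COC(C[C:5]([O:2][SiH3:8])=[CH2:7])O1` are Si8-O2, a new bond on the product side, and Si8-C7, which is gone from it. As drawn, from left to right, this step is a 1,3-shift of a silyl group from carbon to oxygen. The reactant, `[O:2]=[C:5]([CH2:7][SiH3:8])CC1OCCO1`, is a ketone: C5 bears O2 through a double bond and has two carbon neighbours. One neighbour is C7, a methylene carbon whose remaining substituent is the silyl group, with Si8 carrying three hydrogens. The other neighbour is an unlabelled methylene carbon, which links C5 to an acetal carbon bearing one hydrogen. That acetal carbon belongs to a five-membered ring of three carbons and two oxygens, and both ring oxygens are bonded to it. The product, `[CH2:7]=[C:5](CC1OCCO1)[O:2][SiH3:8]`, is a silyl enol ether. Here Si8, with its three hydrogens, is bonded to O2 and to no carbon, and O2 is the link between Si8 and C5. C5-O2 drops to a single bond. C7-C5 rises to a double bond, and C7 is now a terminal methylene carbon with two hydrogens. C5 carries no hydrogen on either side. Reaction energies are differences between the reactant and the product, each at its lowest located minimum; one set of geometries, optimised at B3LYP-D3(BJ)/def2-SVP, serves both levels; the comparison is of electronic energies in the gas phase. For this step the calculation gives a reaction energy of -4.3 kcal/mol at B3LYP-D3(BJ)/def2-SVP and of -7.4 kcal/mol at B3LYP-D3(BJ)/def2-TZVP; the shift is -3.1 kcal/mol. For this class (203 counted steps), shifts run from -3.3 kcal/mol to -1.8 kcal/mol in eight cases of ten, with a median of -2.5 kcal/mol; this step, one of those counted, lies inside that span. For a further step in this class, take 2.5 kcal/mol off its reaction energy at B3LYP-D3(BJ)/def2-SVP to estimate the one at B3LYP-D3(BJ)/def2-TZVP, allowing 0.8 kcal/mol, that span's farthest reach from its median; it is the shift's spread that the margin measures: how near either level comes to the true value is another matter. For this step the rule yields -4.3 kcal/mol less 2.5 kcal/mol, that is -6.8 kcal/mol; the value computed at B3LYP-D3(BJ)/def2-TZVP is -7.4 kcal/mol, a gap of 0.6 kcal/mol, inside the margin.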